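Given `C[C:9]1=[C:6](c2ccc(F)cc2)[CH2:3][S:1](=O)(=O)[CH2:8]1>>C[C:9]([C:6](c1ccc(F)cc1)=[CH2:3])=[CH2:8].O=[S:1]=O`, which bonds have to be made and broken, and what becomes of C3-S1 and C8-S1?

As drawn, from left to right, this step is a cheletropic loss of sulfur dioxide from a 3-sulfolene to a diene.

Two bonds break, C3-S1 and C8-S1, and both of them end at the same atom, S1. Every other change lies in the carbon chain, between atoms already bonded on the left-hand side: C3-C6 rises to a double bond, C9-C8 rises to a double bond, and C6-C9 drops to a single bond.

The left-hand side is one molecule, `C[C:9]1=[C:6](c2ccc(F)cc2)[CH2:3][S:1](=O)(=O)[CH2:8]1`, a five-membered ring of one sulfur and four carbons, with its one carbon-carbon double bond inside the ring. The right-hand side is two molecules. One is `C=C(C)C(=C)c1ccc(F)cc1`, an open-chain diene built from the four carbons of the ring. The other is `O=[S:1]=O`, sulfur dioxide, made up of S1 and the two oxygens it carries in the ring.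

C3 and C8 are methylene carbons on the left-hand side and methylene ends of the diene on the right. C6 carries the para-fluorophenyl group and C9 carries the methyl group. The two carbons that lose their bond to S1 differ as drawn: C3 is bonded to the carbon with the aryl group, and C8 is bonded to the carbon with the methyl group.

Each reaction energy is the difference between the separate, relaxed molecules of the two sides: what the product side has, less what the reactant side has; in this class one molecule becomes two; the level is B3LYP-D3(BJ)/def2-SVP in the gas phase, for geometries and harmonic frequencies too; 298.15 K, every species an ideal gas at 1 atm. The correction of this step is -16.0 kcal/mol: its reaction energy is 10.3 kcal/mol in electronic energy and -5.7 kcal/mol in free energy. By itself the entropy term is -13.6 kcal/mol: each of the two products has translation and rotation of its own, where the one reactant had a single share; zero-point energy and thermal enthalpy make up the other -2.4 kcal/mol of the correction. Over all 8,144 computed steps in which one molecule becomes two, whatever their class, none larger than 24 non-hydrogen atoms, the correction has a median of -15.1 kcal/mol, and four in five lie between -17.1 kcal/mol and -13.3 kcal/mol; for a similar step of a class not counted here: take 15.1 kcal/mol off its electronic reaction energy; margin 2.0 kcal/mol. That margin comes from the steps counted, most of which lose a small molecule, and does not hold for every class: many steps that split a molecule take off about 18 kcal/mol. Within the class, over 493 counted steps, the correction has its median at -16.5 kcal/mol; -17.4 kcal/mol to -15.9 kcal/mol holds four of five; this step's own correction lies inside that range. On a further step of the class the estimate of the reaction energy in free energy is its electronic reaction energy less 16.5 kcal/mol, give or take 0.9 kcal/mol, that range's farthest reach from its median; a margin here is on the correction alone, not on the reaction energy's own accuracy. The coarser rule, worked on this step, gives -4.8 kcal/mol where the calculation has -5.7 kcal/mol: 0.9 kcal/mol apart, inside the coarser rule's margin of 2.0 kcal/mol. The class's rule yields 10.3 kcal/mol less 16.5 kcal/mol, that is -6.2 kcal/mol, and leaves 0.5 kcal/mol to the computed -5.7 kcal/mol: inside the class's margin of 0.9 kcal/mol; of the two the class's rule lands nearer. B3LYP-D3(BJ)/def2-SVP puts this step's electronic reaction energy too low: on the same geometries ωB97M-V/def2-TZVP gives +19.4 kcal/mol. In free energy that makes +3.4 kcal/mol, which is uphill, not downhill.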